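`COC(=O)[N:8]=[N+:2]=[N-:4].O=C[CH:9]=[CH2:7]>>COC(=O)[N:8]1[N:2]=[N:4][C@@H:9](C=O)[CH2:7]1`

`COC(=O)[N:8]=[N+:2]=[N-:4].C=CC[CH:9]=[CH2:7]>>C=CC[C@@H:9]1[N:4]=[N:2][N:8](C(=O)OC)[CH2:7]1`

Each of the two reactions drawn here, read from left to right, is a 1,3-dipolar cycloaddition of an azide to an alkene.

One group is swapped between the two drawings: the formyl member has a formyl group on C9 of the alkene, and the allyl member has an allyl group there. The azide is common to both. It is methyl azidoformate, a chain of three nitrogens, N8, N2 and N4, with N8 carrying the methyl ester group through its carbonyl carbon. The alkene partner in the formyl member is acrolein. In the allyl member it is a five-carbon chain with a double bond at each end, and one of these two double bonds reacts as drawn. In each alkene, C7 is the bare methylene end and C9 is the carbon that bears the group. Two bonds form in both reactions, N8-C7 and N4-C9, and no bond is drawn as breaking. C7-C9 drops to a single bond, and so does N8-N2. The changed group sits directly on C9, an atom that gains a bond to N4. Each product is a five-membered triazoline ring of N8, N2, N4, C9 and C7, with its double bond drawn between N2 and N4, the ester group on N8, and the formyl or allyl group on C9.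

At 1.0 kcal/mol or less a gap counts as too close to call; all barriers here are electronic energies in the gas phase; the geometries come from B3LYP-D3(BJ)/def2-SVP for both levels; for either member a barrier is the height above the separated molecules.

The formyl member comes to a barrier of 11.2 kcal/mol at B3LYP-D3(BJ)/def2-SVP, the allyl member to one of 12.4 kcal/mol; between the two lies a gap of 1.2 kcal/mol, the formyl member being the lower.

At ωB97M-V/def2-TZVP, the formyl member has a barrier of 18.6 kcal/mol and the allyl member one of 19.9 kcal/mol; between the two lies a gap of 1.3 kcal/mol, the formyl member being the lower.

The change from B3LYP-D3(BJ)/def2-SVP to ωB97M-V/def2-TZVP moves the formyl member's barrier by +7.4 kcal/mol and the allyl member's by +7.5 kcal/mol; with its sign, as the allyl member's barrier less the formyl member's, the gap reads +1.2 kcal/mol and then +1.3 kcal/mol: a move of 0.1 kcal/mol.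

Taking the counted pairs of the class together, 490 pairs of 505 reactions, a single barrier moves by a median of 6.2 kcal/mol, the gap of a pair by a median of 0.4 kcal/mol, signs left aside; eight of ten gaps stay within 0.8 kcal/mol; where the gap is called at B3LYP-D3(BJ)/def2-SVP, in 278 pairs, the order holds at ωB97M-V/def2-TZVP in 240, turns in none and is too close to call in 38; the count takes in this pair too.

With a further pair of the class in view, what the gap is at B3LYP-D3(BJ)/def2-SVP serves as the estimate at ωB97M-V/def2-TZVP, and eight of ten stay within 0.8 kcal/mol of that; against a gap's 0.4 kcal/mol, a barrier's own median move is 6.2 kcal/mol: twice as much or more; these numbers are on the change of level alone, not on how true either level is.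

For this pair the gap's move is 0.1 kcal/mol: within the 0.8 kcal/mol that covers eight cases of ten; the order of the two holds, with the formyl member the lower at B3LYP-D3(BJ)/def2-SVP as at ωB97M-V/def2-TZVP.

How often such an estimate holds was counted on some computed cases of the class; for further cases it may hold less often.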